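`C[CH:8]([C:9](=O)O)/[C:1](N)=[CH:3]\N`

I begin with the ring of four atoms in which the bonds change: C9, C8, C1 and C3. The reactant is `C[CH:8]([C:9](=O)O)/[C:1](N)=[CH:3]\N`. The product is `C/[CH:8]=[C:1](\N)[CH:3](N)[C:9](=O)O`.

I read the reactant. C8 carries a methyl group, a hydrogen and the carboxyl carbon C9. C8 is bonded to C1. C1 bears an amino group and is doubly bonded to C3. C3 bears the second amino group.

Now the product. The carboxyl carbon sits on C3. C8 keeps its methyl group and is doubly bonded to C1. So the carboxyl group has changed places across a three-carbon unit, and the double bond has changed sides.

I list the changes. C3-C9 forms. C9-C8 breaks. C1-C8 rises to a double bond. C3-C1 drops to a single bond. Four atoms, four changing bonds, one ring.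

What is open? How long are the two bonds to C9 at the saddle point? Which of them has come further? What has become of the two bonds inside the three-carbon unit? How high is the barrier?

Lengths come next. The calculation gives this geometry: C3-C9 at the transition state, 1.76 Å, and C9-C8, 1.73 Å, are about the same.

Length alone says nothing about each bond's share of its change. I need bond orders, and a convention: the charges are IAO charges and the bond orders are of Wiberg's kind, in the IAO basis, at B3LYP-D3(BJ)/def2-SVP on the data set's geometries. The calculation gives C3-C9 with a bond order of 0.65 at the transition state and C9-C8 with a bond order of 0.65. Counted as shares, C3-C9 stands at 69% of its change in bond order, and C9-C8 stands at 31% of its change in bond order. On the comparison of the two: at the transition state, C9-C8 is less advanced than C3-C9. On the average, the two forming and breaking bonds have made 50% of their change in bond order on average at the transition state, and this is a central transition state.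

Now the three-carbon unit. The calculation gives C1-C8 with a bond order of 1.09 at the transition state and C3-C1 with a bond order of 1.05.

Where does the charge sit on the three atoms that share the carboxyl group? The calculation puts 0.47 e on C9, -0.20 e on C8 and -0.12 e on C3.

Now I need energies. The convention: what follows is electronic energy at B3LYP-D3/TZVP in the gas phase wherever nothing else is named, with each barrier counted from the reactant as the data set optimised it on its own. The RGD1 data set reports no path followed from this saddle point at a DFT level; it assigned the saddle point to this reaction with a trained classifier; the energies, at B3LYP-D3/TZVP, are the set's own, and the bond orders and charges are ours, at B3LYP-D3(BJ)/def2-SVP on the set's geometries.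

How high is the climb? The calculation gives a 62.2 kcal/mol barrier in electronic energy at B3LYP-D3/TZVP in the gas phase (above the reactant as the data set optimised it on its own).

How do the two sides compare? The calculation gives a -0.3 kcal/mol reaction energy in electronic energy at B3LYP-D3/TZVP in the gas phase (between the molecules of the two sides, each as the data set optimised it on its own).

And the way back? The calculation gives a reverse barrier of 62.5 kcal/mol in electronic energy at B3LYP-D3/TZVP in the gas phase (above the product as the data set optimised it on its own).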